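The forecaster could see two drawn molecules, the bonds that change and what was asked. It could see no energy, no length and no bond order from the calculation. Partner A is `N/[CH:4]=[N:7]/N`, which bears C4 and N7, and partner B is `[O:9]=[C:1](O)O`, which bears C1 and O9. In partner A a double bond joins C4 to N7, C4 carries an amino group, and N7 carries another. In partner B a double bond joins C1 to O9, and C1 also carries two hydroxyl groups. C1-C4 and O9-N7 are the new bonds, while C4-N7 and C1-O9 each drop to a single bond. A four-membered ring of C1, C4, N7 and O9 closes.

How hard should this closure be? The forecaster reasoned that two double bonds adding across one another would have no allowed concerted path with good orbital overlap. It reasoned that C1 and C4 would both be electrophilic carbons, and it thought that O9 and N7 would both be electron-rich atoms. The forecaster concluded that the charge transfer of a polar addition would be unavailable. It also judged that the product ring would offer no conjugative payoff. The forecaster inferred a figure for the barrier from these points.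

What should the saddle point look like? The forecaster judged the step forbidden in character and expected a late transition state. It pictured both new bonds as already substantially formed. It pictured both original double bonds as largely broken. The forecaster expected comparable lengths for the two forming bonds. It reasoned that C1-C4 should be somewhat the longer since the atoms of O9-N7 would be smaller.

How high is the barrier? One convention covers the energies here: unless something else is named, an energy here is an electronic energy at ωB97M-V/def2-TZVP on geometries from B3LYP-D3(BJ)/def2-SVP in the gas phase, and a barrier is counted from the complex of the two partners. In the calculation, the barrier in electronic energy above the complex of the two partners in the gas phase, always with the saddle point and the minima on both sides as optimised at B3LYP-D3(BJ)/def2-SVP, comes to 81.0 kcal/mol at B3LYP-D3(BJ)/def2-SVP, 78.0 kcal/mol at M06-2X/def2-TZVP and 75.3 kcal/mol at ωB97M-V/def2-TZVP. The blind forecast of 40.0 kcal/mol for the barrier in electronic energy above the complex of the two partners at ωB97M-V/def2-TZVP//B3LYP-D3(BJ)/def2-SVP in the gas phase came out 35.3 kcal/mol too low.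

What separates the two ends of the path? The step as a whole carries a 57.7 kcal/mol reaction energy in electronic energy between the minima at the two ends of the path at ωB97M-V/def2-TZVP//B3LYP-D3(BJ)/def2-SVP in the gas phase.

Which frontier orbitals face each other across the narrower gap? Partner A has the HOMO of partner A at -5.2 eV at B3LYP-D3(BJ)/def2-SVP, alongside the LUMO of partner A at 1.0 eV at B3LYP-D3(BJ)/def2-SVP. Partner B has the HOMO of partner B at -8.2 eV at B3LYP-D3(BJ)/def2-SVP, alongside the LUMO of partner B at 0.8 eV at B3LYP-D3(BJ)/def2-SVP. The gap from the HOMO of partner B to the LUMO of partner A at B3LYP-D3(BJ)/def2-SVP, 9.2 eV, is larger than the gap from the HOMO of partner A to the LUMO of partner B at B3LYP-D3(BJ)/def2-SVP, 6.0 eV.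

How long are the forming bonds at the saddle point? The calculation gives C1-C4 measuring 1.60 Å at the transition state, beside C1-C4 measuring 1.54 Å at the product end of the path. The blind forecast of 1.90 Å for C1-C4 at the transition state came out 0.30 Å too long. The optimised structures of the nitrogen-oxygen bond have O9-N7 measuring 2.32 Å, beside O9-N7 measuring 1.58 Å at the product end of the path. The blind forecast of 1.85 Å for O9-N7 at the transition state came out 0.47 Å too short.

Where does the charge sit on the two heteroatoms of the new ring? Charges and bond orders come next, and the bond orders are of Wiberg's kind, in the IAO basis and the charges are IAO charges, at B3LYP-D3(BJ)/def2-SVP. The path opens with -0.20 e on N7 at the reactant end of the path and -0.51 e on O9. The saddle point carries 0.01 e on N7 at the transition state and -0.68 e on O9.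

How far has each bond come? The two new bonds stand at a C1-C4 bond order of 0.80 and an O9-N7 bond order of 0.21. The two original bonds of the partners stand at a C4-N7 bond order of 0.96 and a C1-O9 bond order of 1.23. C1-C4 has covered 89% of the way to its product bond order, while O9-N7 has covered 26% of the way to its product bond order. The two forming bonds have made 58% of their change in bond order on average, and the same structure has a synchronicity of 0.46 at the transition state. As for the course of the step, the path runs in one stage, and along the path O9-N7 lags behind C1-C4. On the position of the transition state, the blind forecast that the transition state would be late does not hold: the transition state is central.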